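Two fluorine atoms sit on the carbon that adds, and a hydrogen and a quaternary carbon sit on the two carbons that receive it, in `[F:7][C:1][F:2].CC(C)(c1ccc(Cl)cc1)[C:5]#[CH:3]>>CC(C)(c1ccc(Cl)cc1)[C:5]1=[CH:3][C@:1]1([F:7])[F:2]`. The carbene `[F:7][C:1][F:2]` is difluorocarbene: C1 is a neutral carbon with two bonds as drawn, one to F7 and one to F2, and it carries no other group. The alkyne `[CH:3]#[C:5]C(C)(C)c1ccc(Cl)cc1` has its triple bond at the end of the chain, between C3 and C5. C3 is the terminal carbon and bears one hydrogen. C5 bears the quaternary carbon, which in turn carries two methyl groups and a para-chlorophenyl group, and that aromatic ring has its chlorine atom opposite the point of attachment. This quaternary carbon has no hydrogen on it, and it lies next to C5 and two bonds away from C3. The two alkyne carbons therefore differ as drawn: one end carries a hydrogen, the other a carbon substituent.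

The step drawn here, read from left to right, is an addition of a singlet carbene to an alkyne (a cyclopropene forms).

The product `CC(C)([C:5]1=[CH:3][C:1]1([F:7])[F:2])c1ccc(Cl)cc1` holds every atom of both partners, and nothing leaves. It contains a three-membered ring. The atoms of that ring are C1, C3 and C5. Two bonds form, C1-C3 and C1-C5, and C1 thereby goes from two bonds to four. C3-C5 drops to a double bond, and that double bond lies within the ring. No bond breaks as drawn. F7 and F2 both remain on C1, which becomes the ring carbon bearing two fluorine atoms. C3 keeps its hydrogen and C5 keeps the quaternary carbon, so the ring's double bond has a hydrogen at one end and the carbon bearing the two methyl groups and the para-chlorophenyl group at the other. The methyl groups and the chlorinated aromatic ring stay as they are in the alkyne.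

Energies are electronic, at B3LYP-D3(BJ)/def2-SVP in the gas phase, counted from the complex of the two partners; how far a bond has come means the share made of its change in Wiberg bond order between the path's two ends. The step has a barrier of 9.7 kcal/mol and a reaction energy of -53.7 kcal/mol. The saddle point has C1-C3 at 2.49 Å (bond order 0.35) and C1-C5 at 1.96 Å (bond order 0.40). 36%: so far, on the mean, the two forming bonds have come at the saddle point; over 45 steps of the class, computed alike, the median is 26%, and the middle eight tenths run from 18% to 31%: this step lies over the upper end of that span. Cut in two at their median reaction energy, -66.8 kcal/mol, these steps part so: the more downhill half has its saddle points at a median of 26%, the other half at 24%: 2 points apart, the more downhill half the further along, but step by step the tie runs the other way (a correlation of +0.56 between reaction energy and progress): in this class the two halves do not part clearly; this step is of the less downhill half. Its class beside two others computed alike, in the order of their median reaction energies; each gives that median and the median of how far the bonds have come at the saddle points: this step's own class, 45 steps: -66.8 kcal/mol, 26%; 162 steps of the kind a [3,3]-sigmatropic rearrangement of an allylic cyanate or thiocyanate to an isocyanate or isothiocyanate: -29.8 kcal/mol, 38%; 73 steps of the kind a 1,5-shift of an acyl group between the two oxygens of an enol ester of a 1,3-dicarbonyl compound: +0.3 kcal/mol, 50%. On a next step of this step's class allow for 8 points to either side of the class's median: eight of ten or more of its steps lie within that.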